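The 3-chlorophenyl member: `CC(C)(c1cccc(Cl)c1)[C:6]#[CH:9].C[S:8][OH:5]>>CC(C)(c1cccc(Cl)c1)/[CH:6]=[CH:9]/[S@:8](C)=[O:5]`. The trifluoromethoxy member: `CC(C)(OC(F)(F)F)[C:6]#[CH:9].C[S:8][OH:5]>>CC(C)(OC(F)(F)F)/[CH:6]=[CH:9]/[S@:8](C)=[O:5]`.

The two reactions shown share their class: either one, taken from left to right as drawn, is a syn addition of a sulfenic acid to an alkyne over five centres, giving the vinyl sulfoxide.

Same partner on the left-hand side in both members, the sulfenic acid `C[S:8][OH:5]`: S8 carries a methyl group and O5, and O5 carries H5. The other left-hand molecule is a terminal alkyne, with C6 and C9 as its two alkyne carbons and C9 as the end that bears a hydrogen: `CC(C)(c1cccc(Cl)c1)[C:6]#[CH:9]` in the 3-chlorophenyl member, `CC(C)(OC(F)(F)F)[C:6]#[CH:9]` in the trifluoromethoxy member. Each right-hand side is one molecule, the vinyl sulfoxide: `C[S@:8](=[O:5])/[CH:9]=[CH:6]/C(C)(C)c1cccc(Cl)c1` for the 3-chlorophenyl member, `C[S@:8](=[O:5])/[CH:9]=[CH:6]/C(C)(C)OC(F)(F)F` for the trifluoromethoxy member. Two bonds are new there: C6-H5, which puts a hydrogen on the inner alkyne carbon, and C9-S8, which joins the sulfur to the terminal carbon. O5-H5 is gone, and O5 is drawn as the sulfoxide oxygen on S8, with a double bond. C6-C9, a triple bond on the left-hand side, is drawn as a double bond on the right-hand side. The changed group stands on the carbon attached to C6, the one with two methyl groups: a 3-chlorophenyl ring, bound through a ring carbon and with its chlorine at the meta position, in one member; a trifluoromethoxy group, bound through its oxygen, in the other. On both sides of each reaction, that one carbon lies between the group and C6, and two carbons lie between the group and C9.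

The structures of reactants and products were optimised once, in the gas phase, and both media use them; the level B3LYP-D3(BJ)/def2-SVP and electronic energy are common to the four reaction energies; right-hand side less left-hand side, taken between the separate, relaxed molecules of the two sides: that is either member's reaction energy; a difference of 1.0 kcal/mol or less is too close to call; above that, the lower reaction energy is the more negative or less positive one. For the reaction energy in the gas phase the calculation returns -26.5 kcal/mol for the 3-chlorophenyl member and -29.1 kcal/mol for the trifluoromethoxy member: a difference of 2.6 kcal/mol, and the trifluoromethoxy member lies lower. In a conductor-like polarizable continuum model of toluene, -26.5 kcal/mol is computed as the reaction energy of the 3-chlorophenyl member, -28.7 kcal/mol as that of the trifluoromethoxy member: the trifluoromethoxy member is lower in reaction energy by 2.2 kcal/mol. The difference, the trifluoromethoxy member's reaction energy less the 3-chlorophenyl member's, is what a formal exchange would cost or give: the trifluoromethoxy member's reaction forwards together with the 3-chlorophenyl member's backwards. The shifts from the gas phase to the conductor-like model of toluene are 0.0 kcal/mol (the 3-chlorophenyl member) and +0.4 kcal/mol (the trifluoromethoxy member); the difference between the two changes by 0.4 kcal/mol, from -2.6 kcal/mol to -2.2 kcal/mol. The count for this class covers 217 pairs built from 172 reactions: a pair's difference changes by a median of 0.3 kcal/mol, against 0.5 kcal/mol for a reaction energy alone, both as sizes; in eight pairs out of ten the change is 0.5 kcal/mol or less; ranking is possible in the gas phase for 144 pairs: in the conductor-like model of toluene the ranking comes out the same in 137, opposite in none, too close to call in 7; that count includes this pair. On a further pair from this class, carry the difference in the gas phase over unchanged; eight times out of ten the difference in the conductor-like model of toluene lies within 0.5 kcal/mol of that; the lower member stays the lower in 137 of 144 pairs that can be ranked; for a single reaction energy the median shift is 0.5 kcal/mol, above the difference's 0.3 kcal/mol yet under two times that; the 0.5 kcal/mol reflects how the differences scatter, not how accurate the continuum model is. Carried over unchanged, this pair's difference would be off by 0.4 kcal/mol, within the 0.5 kcal/mol allowed; and the trifluoromethoxy member keeps the lower reaction energy from the gas phase to the conductor-like model of toluene.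

How often such an estimate holds was counted on some computed cases of the class; for further cases it may hold less often.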